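What happens along the path of the reaction `C[C:1](C)=[N+:9]=[N-:6].COC(OC)[C:5]#[C:8]C>>COC(OC)[C:5]1=[C:8](C)[C:1](C)(C)[N:9]=[N:6]1`, and how high is its barrier?

At the reactant end of the path stand two separate molecules. In the first, C1 carries two methyl groups and a double bond to N9, and N9 is joined by a second double bond to the terminal atom N6; as drawn, N9 bears the positive formal charge and N6 the negative one. In the second, C5 and C8 share a triple bond; C8 carries a methyl group, and C5 carries a carbon with two methoxy groups and a hydrogen. No bond joins the two molecules as drawn.

On the right of the arrow the same atoms stand in one molecule with a ring of five atoms, running C1, C8, C5, N6, N9 and back to C1. C1 keeps its two methyl groups, and C5 and C8 each keep the group they carried. Comparing the two sides gives the bonds that must change. Two bonds form: C1-C8 and N6-C5. C1-N9 drops to a single bond. C8-C5, a triple bond on the left, is drawn as a double bond in the ring, and N9-N6 is drawn double on both sides.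

The step drawn here, read from left to right, is a 1,3-dipolar cycloaddition of a diazo compound to an alkyne.

The path from one side to the other can now be followed by its bond lengths, bond orders and energies. By bond order is meant the Wiberg bond order in the IAO basis. Unless the sentence names something else, read every energy as electronic energy at B3LYP-D3(BJ)/def2-SVP in the gas phase and every barrier as measured from the complex of the two partners.

Take C1 and C8, and N6 and C5, the ends of the two new bonds: the point at 2% of the stretch of the path in which the bonds change has an electronic energy at B3LYP-D3(BJ)/def2-SVP in the gas phase of 12.7 kcal/mol above the complex of the two partners, with 2.69 Å for C1-C8 (bond order 0.06), 2.57 Å for N6-C5 (0.06).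

Where does the transition state lie? The transition state lies at 32% of the stretch of the path in which the bonds change. How high does it stand? In the calculation the climb comes out as a barrier of 18.9 kcal/mol at B3LYP-D3(BJ)/def2-SVP in the gas phase, in electronic energy, above the complex of the two partners. Beside it stands a barrier of 19.1 kcal/mol at ωB97M-V/def2-TZVP//B3LYP-D3(BJ)/def2-SVP in the gas phase, in electronic energy, above the complex of the two partners.

How far have the two forming bonds come at the transition state? The two forming bonds have made 25% of their change in bond order at the transition state, on average: by that measure (under 40% early, over 60% late) it is early; where it lies on the way, in per cent of the stretch, is another measure. Along the path the bonds change in one stage.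

What lengths and bond orders do C1-C8 and N6-C5 have once the path has passed the transition state? The point at 76% of the stretch of the path in which the bonds change has an electronic energy at B3LYP-D3(BJ)/def2-SVP in the gas phase of 9.5 kcal/mol below the complex of the two partners, with 1.78 Å for C1-C8 (bond order 0.83), 1.82 Å for N6-C5 (0.77). The path goes on beyond the point at 76% of that stretch: the energy there is still 37.9 kcal/mol above the minimum at the product end of the path. The step has a -47.4 kcal/mol reaction energy at B3LYP-D3(BJ)/def2-SVP in the gas phase, in electronic energy, between the minima at the two ends of the path.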